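`C[C:9](C)=[C:1]=O.C[C:4]#[C:8]C`

Two bonds have to be made, C9-C8 and C1-C4, in `C[C:9](C)=[C:1]=O.C[C:4]#[C:8]C>>C[C:9]1(C)[C:1](=O)[C:4](C)=[C:8]1C`. As drawn, from left to right, this step is a [2+2] cycloaddition of a ketene with an alkyne to a cyclobutenone. The ketene `C[C:9](C)=[C:1]=O` is a short chain of three heavy atoms joined by two double bonds: C9, then C1, then the oxygen. C1 carries nothing else, as all four of its bonds go to C9 and the oxygen. C9 carries two methyl groups. The alkyne `C[C:4]#[C:8]C` has C4 and C8 joined by a triple bond, and each of these two carbons carries one methyl group. None of the four labelled carbons bears a hydrogen. The two ends of the ketene differ as drawn: one is the carbon with the two methyl groups, the other the carbon with the oxygen. The two ends of the alkyne are alike, and swapping the labels C4 and C8 gives the same drawn product. Each new bond runs from a ketene carbon to an alkyne carbon. C9-C8 forms between the dimethyl carbon and one end of the alkyne, and C1-C4 forms between the central ketene carbon and the other end. Neither old bond between the labelled carbons is cut. C9-C1 drops to a single bond, and C4-C8, triple in the alkyne, is double in the product. The carbon-oxygen bond is drawn double on both sides. The product `C[C:4]1=[C:8](C)[C:9](C)(C)[C:1]1=O` has a new four-membered ring of C9, C1, C4 and C8. In it C1 is a ketone carbon bearing the oxygen, C9 bears its two methyl groups, and C4 and C8 bear one methyl group each. Barriers from the separated molecules, in electronic energy, in the gas phase, on geometries optimised at B3LYP-D3(BJ)/def2-SVP. From M06-2X/def2-TZVP to ωB97M-V/def2-TZVP this step's barrier goes from 26.0 kcal/mol to 25.0 kcal/mol: by -1.0 kcal/mol. Among the 65 steps of its class computed alike the median move is -0.9 kcal/mol; between -1.5 kcal/mol and 0.0 kcal/mol lie eight of ten: this step lies inside that span. For a next step of this class computed alike: add the class's median to the barrier at M06-2X/def2-TZVP and allow for 0.9 kcal/mol: in eight of ten or more of these steps the sum lay that near the barrier at ωB97M-V/def2-TZVP. For this step too the sum came within the allowance: 25.1 kcal/mol, 0.1 kcal/mol from its barrier at ωB97M-V/def2-TZVP; without the median added the miss is 1.0 kcal/mol; this step is itself among the 65 steps counted.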